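`C[C:3](=[O:8])/[CH:6]=[CH:1]\[O:7][C:4](=O)c1ccco1>>C/[C:3]([O:8][C:4](=O)c1ccco1)=[CH:6]/[CH:1]=[O:7]`

`C[C:3](=[O:8])/[CH:6]=[CH:1]\[O:7][CH:4]=O>>C/[C:3]([O:8][CH:4]=O)=[CH:6]/[CH:1]=[O:7]`

The two reactions drawn here belong to one class: read from left to right, each is a 1,5-shift of an acyl group between the two oxygens of an enol ester of a 1,3-dicarbonyl compound.

The one change between the two structures is the group on C4: a 2-furyl ring in the 2-furyl member, a hydrogen atom in the hydrogen member. The 2-furyl group is a five-membered ring holding one oxygen. It is bonded to C4 through the ring carbon next to that oxygen. In each reactant, a chain of four carbons runs from the methyl group through the ketone carbon C3, which bears O8, to C6 and C1, joined by a double bond. O7 links C1 to C4, and C4 also carries a carbonyl oxygen, so the hydrogen member starts as a formate ester and the 2-furyl member as an ester whose acyl group carries the 2-furyl ring. In both members O8-C4 forms and O7-C4 breaks, which hands the acyl group from O7 to O8. C3-C6 rises to a double bond and C1-O7 rises to a double bond, while O8-C3 drops to a single bond and C6-C1 drops to a single bond. The varied group therefore sits directly on C4, the atom that gains one bond and loses another. Each product is an enol ester on C3, with an aldehyde at C1.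

The numbers compared are electronic energies in the gas phase; for either member a barrier is the height above the reactant at its lowest located minimum; both levels are asked on one set of geometries, optimised at B3LYP-D3(BJ)/def2-SVP; two barriers that lie 1.0 kcal/mol or less apart count as too close to call.

The 2-furyl member's barrier stands at 19.6 kcal/mol and the hydrogen member's at 14.5 kcal/mol at B3LYP-D3(BJ)/def2-SVP; between the two lies a gap of 5.1 kcal/mol, the hydrogen member being the lower.

At B3LYP-D3(BJ)/def2-TZVP the barrier is 20.2 kcal/mol for the 2-furyl member and 14.5 kcal/mol for the hydrogen member; the hydrogen member's is the lower by 5.7 kcal/mol.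

The barriers move by +0.6 kcal/mol for the 2-furyl member and by 0.0 kcal/mol for the hydrogen member between B3LYP-D3(BJ)/def2-SVP and B3LYP-D3(BJ)/def2-TZVP; with its sign, as the hydrogen member's barrier less the 2-furyl member's, the gap reads -5.1 kcal/mol and then -5.7 kcal/mol: a move of 0.6 kcal/mol.

Across 311 counted pairs of 235 reactions in this class, a barrier's move has a median size of 0.3 kcal/mol, a gap's move one of 0.3 kcal/mol, and eight of ten gaps move by no more than 0.7 kcal/mol; 175 of the pairs have a gap that is called at B3LYP-D3(BJ)/def2-SVP: at B3LYP-D3(BJ)/def2-TZVP the order is kept in 144 of these, turned round in none and too close to call in 31; this pair is among those counted.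

Turning to a further pair of the class, the gap at B3LYP-D3(BJ)/def2-TZVP is estimated as the gap at B3LYP-D3(BJ)/def2-SVP, plus or minus 0.7 kcal/mol in eight cases of ten; a single barrier moves no further here than a gap: 0.3 kcal/mol in the median against 0.3 kcal/mol; none of these numbers says how accurate either level is.

The gap of this pair moves by 0.6 kcal/mol, which lies within the 0.7 kcal/mol of eight in ten; the order of the two holds, with the hydrogen member the lower at B3LYP-D3(BJ)/def2-SVP as at B3LYP-D3(BJ)/def2-TZVP.

How often such an estimate holds was counted on some computed cases of the class; for further cases it may hold less often.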